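The question is how high the barrier of this step is, how long the two changing bonds are at the transition state, and where that transition state lies, set against a forecast made from the structures alone.

The forecaster could see the structures, the bonds that change, the level, the medium and what was asked, and it could see no number of the calculation. The reaction as drawn is `C/[CH:4]=[CH:1]\[CH2:9][O:6]/[CH:7]=[CH:2]/c1ccc(F)cc1>>C[C@@H:4]([CH:1]=[CH2:9])[C@H:2](c1ccc(F)cc1)[CH:7]=[O:6]`. The step drawn here, read from left to right, is a Claisen-type [3,3]-sigmatropic rearrangement of an allyl vinyl or allyl aryl ether, sulfide or amine.

Reading the drawing atom by atom comes next. C4 carries the methyl group and is doubly bonded to C1, which is joined to C9. C9 is bonded to O6, and O6 is bonded to C7. C7 is doubly bonded to C2, which carries the fluorophenyl group. C2-C4 forms and O6-C9 breaks. C7-O6 rises to a double bond and C9-C1 rises to a double bond. C2-C7 drops to a single bond and C1-C4 drops to a single bond. At the transition state the reacting atoms C4, C1, C9, O6, C7 and C2 form a ring of six atoms.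

The forecaster expected the breaking carbon-oxygen bond to be the weaker of the two partial bonds and to be advanced at the saddle point. The forming carbon-carbon bond should still be long at that point. The forecaster argued that the carbonyl developing at C7-O6 would push the breaking bond along. The forecaster reasoned that the methyl group on C4 and the aryl group on C2 could stabilise partial radical or polarised character at those termini. That should favour a more dissociative arrangement, and the space these groups occupy should lengthen the forming bond further. The aryl group should lose some conjugation with the vinyl ether as the new bond develops, and the forecaster thought this would cost a little. The forecaster judged the barrier to be that of a moderately substituted case of this step. The forecaster inferred a value for the barrier and a length for each of the two bonds. Since one bond should be partly broken and the other only partly formed, the forecaster concluded that the transition state would be central.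

The calculation locates a transition state with a single imaginary frequency of 349i cm-1. The path runs in one stage. The breaking bond is the place to begin, with O6-C9 measuring 1.43 Å at the reactant end of the path, and the optimised saddle structure has O6-C9 measuring 2.02 Å at the transition state. The forecast of 1.95 Å for O6-C9 proved 0.07 Å too short, which counts as a hit. Turning to the forming bond, the same structure has C2-C4 measuring 2.47 Å. The forecast of 2.35 Å for C2-C4 proved 0.12 Å too short, which counts as a hit. The path ends with C2-C4 measuring 1.57 Å at the product end of the path.

Lengths alone leave open how far each bond has changed, and for that, bond orders are Wiberg bond orders in the IAO basis and charges are IAO charges, at B3LYP-D3(BJ)/def2-SVP. The two bonds that form and break show a C2-C4 bond order of 0.24 at the transition state and an O6-C9 bond order of 0.36. By these bond orders, the forecast that the breaking carbon-oxygen bond would be the weaker partial bond does not hold. Around C7 the structure has a C7-O6 bond order of 1.46 and a C2-C7 bond order of 1.42. Around C1 it has a C9-C1 bond order of 1.43 and a C1-C4 bond order of 1.50.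

The charges at the ends of the two bonds come next. O6 carries -0.32 e on O6 at the reactant end of the path and -0.42 e on O6 at the transition state. C9 carries -0.04 e on C9 at the reactant end of the path and -0.14 e on C9 at the transition state. C2 carries -0.21 e on C2 at the reactant end of the path and -0.18 e on C2 at the transition state. C4 carries -0.12 e on C4 at the reactant end of the path and -0.05 e on C4 at the transition state.

In terms of progress, C2-C4 has covered 26% of the way to its product bond order, and O6-C9 has covered 62% of the way to its product bond order. At the transition state, C2-C4 is less advanced than O6-C9, and along the path O6-C9 changes before C2-C4. The two forming and breaking bonds have made 44% of their change in bond order on average at the transition state. On the position of the transition state, the blind forecast that the transition state would be central holds: the transition state is central.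

What remains is the energy of the step. The level is PBE0-D3(BJ)/def2-SVP//B3LYP-D3(BJ)/def2-SVP in the gas phase, the energies are given in free energy (low modes after Grimme, 1 atm) and a barrier is counted from the minimum at the reactant end of the path, unless something else is named. The step as a whole comes with a reaction energy of -9.5 kcal/mol in free energy (low modes after Grimme, 1 atm) between the minima at the two ends of the path at PBE0-D3(BJ)/def2-SVP//B3LYP-D3(BJ)/def2-SVP in the gas phase. The climb comes out as a 27.5 kcal/mol barrier in free energy (low modes after Grimme, 1 atm) above the minimum at the reactant end of the path at PBE0-D3(BJ)/def2-SVP//B3LYP-D3(BJ)/def2-SVP in the gas phase. The blind forecast of 27.0 kcal/mol for the barrier in free energy (low modes after Grimme, 1 atm) above the minimum at the reactant end of the path at PBE0-D3(BJ)/def2-SVP//B3LYP-D3(BJ)/def2-SVP in the gas phase proved 0.5 kcal/mol too low, which counts as a hit.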